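What sits on the reacting atoms? In `COC(=O)[C:4](C(C)=O)=[N+:9]=[N-:6]` the diazo carbon C4 carries a methyl ester group and an acetyl group, and it is joined through N9 to the terminal nitrogen N6. In `C1[CH:8]=[CH:2]1` the two alkene carbons C8 and C2 are part of a ring of three carbons and each bears one hydrogen. The product `COC(=O)[C@:4]1(C(C)=O)[N:9]=[N:6][C@@H:2]2C[C@H:8]12` tells which bonds must appear: C4-C8 forms and N6-C2 forms, and the reacting atoms make a ring of five atoms at the transition state. The three-membered ring stays, now joined to the new ring along C8-C2, which drops to a single bond, as does C4-N9.

What would one say about the energies before any calculation? The forecaster reasoned that the two acyl groups on the diazo carbon spread out its negative charge and steady the dipole. It thought that this would make the dipole a poorer partner and would push the climb up. The forecaster judged the small ring alkene to be unusually reactive, so the climb was expected to stay on the low side all the same. The reaction energy was expected to be strongly negative, since saturating the ring double bond should release much of what the small ring stores.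

Before a number can be weighed, its convention has to be known: the level is ωB97M-V/def2-TZVP//B3LYP-D3(BJ)/def2-SVP in the gas phase and the energies are given in electronic energy, unless something else is named; a barrier is counted from the separated molecules. For this saddle point the calculation gives a barrier of 18.2 kcal/mol in electronic energy above the separated molecules at ωB97M-V/def2-TZVP//B3LYP-D3(BJ)/def2-SVP in the gas phase. Concerning the height, the blind forecast of 12.0 kcal/mol for the barrier in electronic energy above the separated molecules at ωB97M-V/def2-TZVP//B3LYP-D3(BJ)/def2-SVP in the gas phase came out 6.2 kcal/mol too low. The energy of the whole step comes out as a -50.4 kcal/mol reaction energy in electronic energy between the separate, relaxed molecules of the two sides at ωB97M-V/def2-TZVP//B3LYP-D3(BJ)/def2-SVP in the gas phase. The blind forecast of -50.0 kcal/mol for the reaction energy in electronic energy between the separate, relaxed molecules of the two sides at ωB97M-V/def2-TZVP//B3LYP-D3(BJ)/def2-SVP in the gas phase came out 0.4 kcal/mol too high, which counts as a hit.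

Which kind of energy is meant, though? As a next layer, going from electronic energy to electronic energy with zero-point energy at B3LYP-D3(BJ)/def2-SVP in the gas phase raises the barrier, counted from the separated molecules, by 1.1 kcal/mol. With the thermal terms, going from electronic energy to enthalpy at B3LYP-D3(BJ)/def2-SVP in the gas phase moves the barrier, counted from the separated molecules, by 0.4 kcal/mol, which counts as about the same. The free energy is another matter: going from electronic energy to free energy (harmonic, 1 atm) at B3LYP-D3(BJ)/def2-SVP in the gas phase raises the barrier, counted from the separated molecules, by 13.0 kcal/mol. How are the softest vibrations handled? With them treated separately one finds a barrier of 31.8 kcal/mol in free energy (low modes after Grimme, 1 atm) above the separated molecules at ωB97M-V/def2-TZVP//B3LYP-D3(BJ)/def2-SVP in the gas phase. The standard state of a free energy fixes the concentration at which each species is counted, a set pressure for a gas or a set molar concentration for dissolved species. At the molar standard state the same saddle point shows a barrier of 29.9 kcal/mol in free energy (low modes after Grimme, 1 M) above the separated molecules at ωB97M-V/def2-TZVP//B3LYP-D3(BJ)/def2-SVP in the gas phase.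

From where is the count taken? The two partners can first form a complex, and from there the computed climb is a barrier of 18.1 kcal/mol in electronic energy above the complex of the two partners at ωB97M-V/def2-TZVP//B3LYP-D3(BJ)/def2-SVP in the gas phase. In free energy the same starting point yields a barrier of 20.5 kcal/mol in free energy (low modes after Grimme, 1 atm) above the complex of the two partners at ωB97M-V/def2-TZVP//B3LYP-D3(BJ)/def2-SVP in the gas phase.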